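Read the drawing before anything else, `C[C:6](/[CH:9]=[N:5]/c1cccc(Cl)c1)=[N+:1]=[N-:8]>>C[c:6]1[cH:9][n:5](-c2cccc(Cl)c2)[n:8][n:1]1`. C6 carries the methyl group and the diazo unit: N1 is bonded to C6 with the formal plus charge, and N8 is the terminal nitrogen with the formal minus charge. Next to C6 stands C9, which bears one hydrogen and is double-bonded to N5, the imine nitrogen. N5 in turn carries the chlorophenyl ring, with the chlorine meta to that nitrogen.

As drawn, from left to right, this step is a ring closure of an alpha-diazoimine to a 1,2,3-triazole.

The product has a five-membered ring, and the methyl group and the chlorophenyl ring both stay on it. N5-N8 is the one new bond drawn, joining the imine nitrogen to the terminal diazo nitrogen. No atom leaves: the two ends are isomers.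

Questions for myself: how high is the saddle point on the way to that bond? Which number do I write down when somebody asks for "the barrier"? Where does the path end?

Convention for these notes: what follows is electronic energy at ωB97M-V/def2-TZVP on geometries from B3LYP-D3(BJ)/def2-SVP in the gas phase wherever nothing else is named, with each barrier counted from the minimum at the reactant end of the path. The step has a 9.1 kcal/mol barrier in electronic energy above the minimum at the reactant end of the path at ωB97M-V/def2-TZVP//B3LYP-D3(BJ)/def2-SVP in the gas phase. That is the bare number, and each further kind of energy brings its own value for the same saddle point. With the zero-point term included, the step has an 8.9 kcal/mol barrier in electronic energy with zero-point energy above the minimum at the reactant end of the path at ωB97M-V/def2-TZVP//B3LYP-D3(BJ)/def2-SVP in the gas phase. Going from electronic energy to electronic energy with zero-point energy at B3LYP-D3(BJ)/def2-SVP in the gas phase moves the barrier, counted from the minimum at the reactant end of the path, by 0.2 kcal/mol, which counts as about the same. Enthalpy is next, and there the step has an 8.2 kcal/mol barrier in enthalpy above the minimum at the reactant end of the path at ωB97M-V/def2-TZVP//B3LYP-D3(BJ)/def2-SVP in the gas phase.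

Next comes the quantity that goes into the rate expression of transition-state theory: the difference between the saddle point and the reactant minimum at fixed temperature and pressure, with thermal motion counted in.

With harmonic modes throughout, the step has a 10.2 kcal/mol barrier in free energy (harmonic, 1 atm) above the minimum at the reactant end of the path at ωB97M-V/def2-TZVP//B3LYP-D3(BJ)/def2-SVP in the gas phase. Going from electronic energy to free energy (harmonic, 1 atm) at B3LYP-D3(BJ)/def2-SVP in the gas phase raises the barrier, counted from the minimum at the reactant end of the path, by 1.1 kcal/mol. Treating the low modes after Grimme, the step has a 9.7 kcal/mol barrier in free energy (low modes after Grimme, 1 atm) above the minimum at the reactant end of the path at ωB97M-V/def2-TZVP//B3LYP-D3(BJ)/def2-SVP in the gas phase. Going from electronic energy to free energy (low modes after Grimme, 1 atm) at B3LYP-D3(BJ)/def2-SVP in the gas phase moves the barrier, counted from the minimum at the reactant end of the path, by 0.6 kcal/mol, which counts as about the same. The standard state is the last thing to change on my list: moved to the molar one, the harmonic treatment has a 10.2 kcal/mol barrier in free energy (harmonic, 1 M) above the minimum at the reactant end of the path at ωB97M-V/def2-TZVP//B3LYP-D3(BJ)/def2-SVP in the gas phase. In the Grimme treatment the step then has a 9.7 kcal/mol barrier in free energy (low modes after Grimme, 1 M) above the minimum at the reactant end of the path at ωB97M-V/def2-TZVP//B3LYP-D3(BJ)/def2-SVP in the gas phase.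

Now where the step leads. The path shows a reaction energy of -20.2 kcal/mol in electronic energy between the minima at the two ends of the path at B3LYP-D3(BJ)/def2-SVP in the gas phase. The path also shows a reaction energy of -25.0 kcal/mol in electronic energy between the minima at the two ends of the path at ωB97M-V/def2-TZVP//B3LYP-D3(BJ)/def2-SVP in the gas phase.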